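The forecaster had the structures, the bonds that change, the level, the medium and the question. It had no number of the calculation. I start from the same place, with the step as drawn: `[CH3:8][OH:5].COC[C:2](c1cccc(Cl)c1)=[O:6]>>[CH2:8]=[O:5].COC[C@H:2](c1cccc(Cl)c1)[OH:6]`.

The step drawn here, read from left to right, is an uncatalysed transfer of two hydrogens from an alcohol to a carbonyl group.

Partner A is `[CH3:8][OH:5]`, which bears H5, O5, H8 and C8, and partner B is `COC[C:2](=[O:6])c1cccc(Cl)c1`, which bears C2 and O6.

I read the drawing. In partner A, C8 carries O5, and O5 carries H5. H8 is bonded to C8. In partner B, C2 is double-bonded to O6. C2 also carries the methoxymethyl chain and the chlorophenyl ring. Two bonds must form, H8-C2 and H5-O6. Two must break, H8-C8 and O5-H5. C8-O5 rises to a double bond. C2-O6 drops to a single bond. H8 starts on carbon and ends on carbon. H5 starts on oxygen and ends on oxygen. The drawing names the atoms that the hydrogens move between. It names no height and no length.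

What did the forecaster make of that? It reasoned that H8 would pass from carbon to carbon in a hydride-like way. That passage should demand charge polarisation. The forecaster argued that no metal or base would be there to stabilise the developing alkoxide character. It judged partner A a poor hydride donor. It thought the methoxymethyl chain and the chlorophenyl ring should help slightly by withdrawing electrons from C2. It expected a cost too, from the conjugation of the ring lost at a tetrahedral C2. The forecaster concluded that these items would come to one definite barrier.

Then the lengths. The forecaster reasoned that the transfer of H8 would be the slow component. It expected the stretch of H8-C8 to be well advanced on that account. The move of H5 between the two oxygens should be easier. O5-H5 should be stretched less in proportion. It should still be clearly broken. The forecaster concluded that the transition state would be central, given the heavy reorganisation around the carbon centre.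

Now I turn to the calculation. The level is ωB97X-D/def2-SVP//B3LYP-D3(BJ)/def2-SVP in the gas phase and the energies are given in electronic energy, unless something else is named; a barrier is counted from the separated molecules.

The two ends of the step come next. Between them stands a 5.6 kcal/mol reaction energy in electronic energy between the separate, relaxed molecules of the two sides at ωB97X-D/def2-SVP//B3LYP-D3(BJ)/def2-SVP in the gas phase.

Now the climb, item by item. Bending each partner out of its relaxed shape has a price.

The electronic distortion energy of partner A at B3LYP-D3(BJ)/def2-SVP in the gas phase, 53.4 kcal/mol, is larger than that of partner B, 16.0 kcal/mol.

The bent partners then meet each other.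

The 53.4 kcal/mol of electronic energy to distort partner A, the 16.0 kcal/mol of electronic energy to distort partner B and the electronic interaction energy of -47.3 kcal/mol between them add up to the barrier of 22.1 kcal/mol in electronic energy above the separated molecules at B3LYP-D3(BJ)/def2-SVP in the gas phase.

One more look at the height.

Keeping the structures of the saddle point and of the minima on both sides as B3LYP-D3(BJ)/def2-SVP gave them, the barrier in electronic energy above the separated molecules in the gas phase is 22.1 kcal/mol at B3LYP-D3(BJ)/def2-SVP, 30.6 kcal/mol at B3LYP/6-31G(d), 19.7 kcal/mol at PBE0-D3(BJ)/def2-SVP, 30.4 kcal/mol at ωB97X-D/6-311+G(d,p) and 25.8 kcal/mol at ωB97X-D/def2-SVP.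

The blind forecast of 42.0 kcal/mol for the barrier in electronic energy above the separated molecules at ωB97X-D/def2-SVP//B3LYP-D3(BJ)/def2-SVP in the gas phase was 16.2 kcal/mol too high.

Now the geometry at the top of the climb. I take the bond that H8 must leave. The path opens with H8-C8 measuring 1.11 Å at the reactant end of the path. The saddle point has H8-C8 measuring 1.33 Å at the transition state.

The forecast of 1.35 Å for H8-C8 was 0.02 Å too long, which counts as a hit.

I go to the oxygen side. Here I read O5-H5 measuring 0.97 Å at the reactant end of the path. Then comes O5-H5 measuring 1.24 Å at the transition state.

The forecast of 1.15 Å for O5-H5 was 0.09 Å too short, which counts as a hit. But the guess that O5-H5 would be stretched less in proportion than H8-C8 does not hold.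

The two moving hydrogens also meet their new partners. The saddle point has H8-C2 measuring 1.35 Å and H5-O6 measuring 1.15 Å. The far end of the path has H8-C2 measuring 1.11 Å at the product end of the path and H5-O6 measuring 0.97 Å.

Orbitals come next. I place the HOMO of partner A at -7.3 eV at B3LYP-D3(BJ)/def2-SVP beside the LUMO of partner B at -2.0 eV at B3LYP-D3(BJ)/def2-SVP.

The gap from the HOMO of partner A to the LUMO of partner B at B3LYP-D3(BJ)/def2-SVP, 5.3 eV, is smaller than the gap from the HOMO of partner B to the LUMO of partner A at B3LYP-D3(BJ)/def2-SVP, 8.4 eV.

Then the charges. Charges are IAO charges and bond orders are Wiberg bond orders in the IAO basis, at B3LYP-D3(BJ)/def2-SVP.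

Partner A has given up 0.21 e of charge at the transition state, and partner B has taken up 0.21 e of charge at the transition state.

Atom by atom, I set C8 with a charge of -0.16 e at the reactant end of the path beside C8 with a charge of 0.01 e at the transition state. On the carbonyl carbon I set C2 with a charge of 0.38 e at the reactant end of the path beside C2 with a charge of 0.25 e at the transition state. On the carbonyl oxygen I set O6 with a charge of -0.41 e at the reactant end of the path beside O6 with a charge of -0.49 e at the transition state.

My last question: how far has each bond come at the saddle point?

The bond order of O5-H5 at the transition state, 0.39, is smaller than that of H8-C8, 0.47.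

The bond order of H8-C2 at the transition state, 0.44, and that of H5-O6, 0.48, are about the same.

The two carbon-oxygen bonds stand with C8-O5 with a bond order of 1.36 at the transition state and C2-O6 with a bond order of 1.25.

Along the path the bonds change in one stage.

On average the four forming and breaking bonds stand at 53% of their change in bond order at the transition state.

The blind forecast that the transition state would be central holds: this is a central transition state.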